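How far does the barrier of `C[O:1][CH:4](C)[O:2][CH:6](C)C>>C[CH:4]=[O:2].C[O:1][CH:6](C)C` differ from one level of theory to the next?

Let us start with the bonds. C6-O1 forms, C6-O2 breaks, C4-O1 breaks, and C4-O2 rises to a double bond. Now read the reactant with those labels in hand. C4 carries a methyl group, a hydrogen and the two oxygens O1 and O2. O1 also bears a methyl group, and O2 is joined to C6, which carries two methyl groups and a hydrogen. So C6 changes partners: it leaves O2 and ends on O1, and O1 keeps its methyl group. C4 keeps its methyl group and its hydrogen and ends as the carbon of a carbon-oxygen double bond with O2. One molecule goes in and two come out, `C[CH:4]=[O:2]` and `C[O:1][CH:6](C)C`. At the saddle point the reacting atoms O1, C4, O2 and C6 form a ring of four atoms.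

Your question needs a fixed frame. The saddle point and the minima on both sides were optimised at B3LYP-D3(BJ)/def2-SVP in gas phase. Every other level is a single point on those geometries, so the structures stay put and the level alone changes. Three questions are open. What does each change of level do to the barrier? How high is the barrier at each level? And what becomes of the reaction energy?

We also need a convention for the counting: barriers are counted from the minimum at the reactant end of the path; unless something else is named they are given in electronic energy, in the gas phase, at B3LYP-D3(BJ)/def2-SVP.

Take the shifts before the barriers, with the dispersion term at the start. At B3LYP-D3(BJ)/def2-SVP, in electronic energy, the D3(BJ) dispersion term lowers the barrier, counted from the minimum at the reactant end of the path, by 1.1 kcal/mol. Next, going from B3LYP-D3(BJ)/def2-SVP to M06-2X/def2-TZVP//B3LYP-D3(BJ)/def2-SVP, in electronic energy in the gas phase, raises the barrier, counted from the minimum at the reactant end of the path, by 7.9 kcal/mol. And then, going from B3LYP-D3(BJ)/def2-SVP to ωB97M-V/def2-TZVP//B3LYP-D3(BJ)/def2-SVP, in electronic energy in the gas phase, raises the barrier, counted from the minimum at the reactant end of the path, by 3.1 kcal/mol.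

With the shifts in hand, how high does the saddle point stand at each level? With the saddle point and the minima on both sides kept as optimised at B3LYP-D3(BJ)/def2-SVP, the barrier in electronic energy above the minimum at the reactant end of the path in the gas phase comes to 69.7 kcal/mol at B3LYP-D3(BJ)/def2-SVP, 70.8 kcal/mol at B3LYP/def2-SVP, 77.6 kcal/mol at M06-2X/def2-TZVP and 72.8 kcal/mol at ωB97M-V/def2-TZVP.

Now the reaction energy, in the same order of levels. For the optimised structures the calculation has a reaction energy of 5.9 kcal/mol in electronic energy between the minima at the two ends of the path at B3LYP-D3(BJ)/def2-SVP in the gas phase. The next single point yields a reaction energy of 5.3 kcal/mol in electronic energy between the minima at the two ends of the path at B3LYP/def2-SVP//B3LYP-D3(BJ)/def2-SVP in the gas phase. Another level brings a reaction energy of 8.5 kcal/mol in electronic energy between the minima at the two ends of the path at M06-2X/def2-TZVP//B3LYP-D3(BJ)/def2-SVP in the gas phase. The remaining one closes the set with a reaction energy of 6.8 kcal/mol in electronic energy between the minima at the two ends of the path at ωB97M-V/def2-TZVP//B3LYP-D3(BJ)/def2-SVP in the gas phase.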